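On seeing the two structures, the forecaster thought of a saturated carbon being handed from one end of a urea-type unit to the other. The reactant is `C[CH:7](O)[N:4](N)[C:9](N)=[O:5]` and the product is `C[C@@H:7](O)[O:5]/[C:9](N)=[N:4]\N`. Read off the drawings, C7 carries a methyl group and a hydroxyl group on both sides of the arrow. In the reactant it is bonded to N4, in the product to O5. C7-O5 forms and C7-N4 breaks. Between the same two drawings N4-C9 rises to a double bond and C9-O5 drops to a single bond. The four reacting atoms C7, N4, C9 and O5 make a ring of four at the saddle point.

The forecaster reasoned that a shift through four centres should be costly, since the migrating carbon would overlap poorly with either heteroatom. It reasoned that the hydroxyl and methyl groups on C7 should steady positive charge there, so that both partial bonds would be stretched and weak. The forecaster assumed that the compensating negative charge would be spread over N4, C9 and O5, and that the two amino groups should help to carry it. With no solvent at hand, it expected the two fragments to stay bound in a single step. The forecaster judged that the two distances to C7 should come out close to each other, and that the transition state would therefore be central. For the barrier it expected a value brought down from that of a bare four-centre shift by the stabilised cation at C7.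

Now to the geometry of the saddle point itself. The calculation places 2.23 Å for C7-O5 and 2.45 Å for C7-N4 at the transition state. Before any statement on how strong these contacts are, a word on definitions: bond orders are Wiberg bond orders in the IAO basis and charges are IAO charges, at B3LYP-D3(BJ)/def2-SVP on the data set's geometries. The calculation gives C7-O5 with a bond order of 0.24 at the transition state and C7-N4 with a bond order of 0.22. In the backbone of the urea unit it gives N4-C9 with a bond order of 1.42 and C9-O5 with a bond order of 1.33. On the question of where the charge sits, the calculation finds C7 with a charge of 0.27 e, N4 with a charge of -0.42 e and O5 with a charge of -0.59 e. On how far each bond to C7 has come: C7-O5 stands at 26% of its change in bond order, and C7-N4 stands at 77% of its change in bond order. For the pair as a whole, on average the two forming and breaking bonds stand at 52% of their change in bond order.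

The remaining question is what this costs, and for that the convention is needed: the level is B3LYP-D3/TZVP in the gas phase and the energies are given in electronic energy, unless something else is named; a barrier is counted from the reactant as the data set optimised it on its own. The energies are the RGD1 data set's own, at B3LYP-D3/TZVP; the set assigned the saddle point to this reaction with a trained classifier and reports no path followed from it at a DFT level; bond orders and charges are ours, at B3LYP-D3(BJ)/def2-SVP on the data set's geometries. The calculation gives a barrier of 57.6 kcal/mol in electronic energy at B3LYP-D3/TZVP in the gas phase (above the reactant as the data set optimised it on its own). For the two sides of the arrow it gives a reaction energy of 15.3 kcal/mol in electronic energy at B3LYP-D3/TZVP in the gas phase (between the molecules of the two sides, each as the data set optimised it on its own). For the way back it gives a reverse barrier of 42.3 kcal/mol in electronic energy at B3LYP-D3/TZVP in the gas phase (above the product as the data set optimised it on its own).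

That leaves the four guesses, taken one at a time. On the position of the saddle point: the blind forecast that the transition state would be central holds: this is a central transition state. On the new contact to oxygen: the blind forecast of 1.95 Å for C7-O5 at the transition state came out 0.28 Å too short. On the contact to nitrogen: the forecast of 2.05 Å for C7-N4 came out 0.40 Å too short. On the height of the barrier: the blind forecast of 38.0 kcal/mol for the barrier in electronic energy at B3LYP-D3/TZVP in the gas phase (above the reactant as the data set optimised it on its own) came out 19.6 kcal/mol too low.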